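Look at the two reactants as drawn, `O[CH:6]=[O:9]` and `C=[C:3]=[N:4][CH2:5]N`. What sits on the reacting atoms? C6 carries a hydroxyl group and the doubly bonded O9. C3 is the middle carbon of a cumulated unit, doubly bonded to a terminal methylene group on one side and to N4 on the other. N4 is singly bonded to C5, and C5 carries an amino group and H5.

Now set the product `C=[C:3](/[N:4]=[CH:5]\N)[CH:6](O)[OH:9]` beside them. C6-C3 forms and O9-H5 forms, while C5-H5 breaks. C3-N4 drops to a single bond, C5-N4 rises to a double bond, and C6-O9 drops to a single bond. The reacting atoms form a ring of six atoms at the transition state.

What would one expect from the structures alone? The forecaster reasoned that C3 and C6 are both electrophilic carbons, so that their polarities would be mismatched. It reasoned that the hydroxyl group on C6 donates into the carbonyl group and should make it a poor partner. The forecaster thought that bending the linear cumulated unit would add to the cost, and it expected a high barrier. The forecaster judged the product to be not strongly downhill and therefore expected a late transition state with a short contact between C6 and C3. It expected the carbon-carbon bond to be further along than the hydrogen transfer, with H5 roughly in the middle between C5 and O9.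

The energies are electronic energies at B3LYP-D3/TZVP in the gas phase, each side as the set optimised it, each molecule on its own: the energies and the saddle point come from the RGD1 data set, which assigned the saddle point to this reaction with a trained classifier and reports no path followed from it at a DFT level. Ours are the bond orders (Wiberg, IAO basis) and the IAO charges, at B3LYP-D3(BJ)/def2-SVP on the set's geometries.

How long are the three bonds at the saddle point? The optimised structure has C6-C3 at 2.10 Å and O9-H5 at 1.27 Å and C5-H5 at 1.34 Å at the transition state. On the carbon-carbon contact, the forecast of 1.75 Å for C6-C3 came out 0.35 Å too short. For the bond from oxygen to hydrogen, the forecast of 1.30 Å for O9-H5 came out 0.03 Å too long, which counts as a hit.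

How far has each bond come? In shares of the change in bond order, C6-C3 stands at 40% of its change in bond order, and O9-H5 stands at 48% of its change in bond order. For the bond that breaks, C5-H5 stands at 53% of its change in bond order. Across the hydrogen transfer, at the transition state, C5-H5 and O9-H5 are about equally far along. The blind forecast that C6-C3 would be further along than O9-H5 at the transition state has the numbers leaning against it: they put O9-H5 ahead, though not by enough on every measure for a firm call. Where does that place the saddle point between the two sides? The transition state is central. That is earlier than the forecaster expected.

How high is the climb? The calculation gives a barrier of 36.6 kcal/mol above the separate reactants. As to that height, the blind forecast of 45.0 kcal/mol for the barrier came out 8.4 kcal/mol too high. Comparing the two sides yields a reaction energy of -23.3 kcal/mol. For the way back you have a 59.9 kcal/mol reverse barrier above the product. A second calculation, at the more reliable ωB97M-V/def2-TZVP//B3LYP-D3(BJ)/def2-SVP and with each molecule at its lowest located minimum, gives this step a forward barrier of 48.6 kcal/mol.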